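I write the step down: `C(F)(F)(c1nc(sc1/C=C/C(=O)/[CH:5]=[CH:1]/C=C/c1c(nc(s1)C)C(F)(F)F)C)F.C(C(=O)OC)[S-:2]>>c1(/C=C/C([O-])=[CH:5]\[C@@H:1]([S:2]CC(=O)OC)/C=C/c2c(nc(C)s2)C(F)(F)F)sc(C)nc1C(F)(F)F`.

S2 carries the negative charge and sits on a methylene group, and that methylene group carries the methyl ester. C1 bears one hydrogen and an alkenyl arm that runs out to a thiazole ring with a trifluoromethyl group and a methyl group. C5 bears one hydrogen and sits next to the carbonyl carbon. Beyond that carbon lies another alkenyl arm, with a second thiazole ring carrying the same two groups.

The reaction is a conjugate addition of a thiolate to an unsaturated carbonyl compound.

C1-S2 forms. C1-C5 falls to a single bond. In the product, C5 is double-bonded to the old carbonyl carbon, and the oxygen on that carbon carries the negative charge.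

That leaves me four questions. How close are S2 and C1 at the saddle? How much double-bond character remains in C1-C5 there? Which partner gives up charge? How high is the barrier? The source of the energies and geometries is a neural network potential, OrbMol v2. The potential approximates ωB97M-V with def2-TZVPD. Energies and geometries both carry a correction from a small network trained on related steps at the potential's target DFT level.

I take the distance now. The transition state has C1-S2 measuring 2.48 Å at the saddle point, and the product has C1-S2 of length 1.92 Å at the product end of the path.

Next I need a measure of bonding, and charges and Wiberg bond orders are those of GFN2-xTB. The saddle point shows a bond order of 0.29 for C1-S2 at the transition state and a bond order of 1.49 for C1-C5.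

Now the charge. The thioglycolate thiolate has given up electron density at the transition state, and the substrate has taken up electron density at the saddle point.

I turn to the energy.

For my purposes, the zero is the complex of the two partners, with gas-phase electronic energy. The calculation gives a 10.2 kcal/mol barrier. The start is one located arrangement of the partners, in one conformer, which need not be the lowest.

Where does the step finish? The product side comes out with an energy change of 7.0 kcal/mol from start to end of the path. The saddle point lies below the separated partners.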